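Groups first, straight off the drawing: `C=[C:1]1[O:8][C:7](=O)[C@:4]1(C)c1ccncc1>>C=[C:1]=[O:8].C[C:4](c1ccncc1)=[C:7]=O`. C4 is a ring carbon with four carbon neighbours: a methyl group, a pyridine ring joined through the carbon opposite its nitrogen, and the ring atoms C1 and C7. It is drawn as a stereocentre. C7 is the carbonyl carbon of the ester, bonded to O8 on its other side. C1 sits between O8 and C4 and carries an exocyclic methylene group. Note for later: the reactant is a cyclic ester, and its ring has four atoms, one oxygen and three carbons. In this step the ring opens at two opposite sides: C4-C1 breaks and C7-O8 breaks, and one molecule becomes two ketenes. C4-C7 rises to a double bond, which leaves C4 with the methyl group, the pyridine ring and C7, and no longer a stereocentre. O8-C1 rises to a double bond in the other ketene, the unsubstituted one, where C1 now bears only O8 and its methylene carbon.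

54 reactions that we have computed ourselves make up a card (a summary in numbers, counted over reactions of one class) of this reaction's class: each is, as drawn, a [2+2] cycloreversion of a 4-alkylidene beta-lactone to two ketenes; all of them start from a beta-lactone with no group at position 3 and an exocyclic double bond at position 4 whose outer carbon bears either one group or methyl and a second group, a 4-isopropylidene beta-lactone with one group at position 3, or a 4-methylene beta-lactone with methyl and a second group at position 3. Electronic energies throughout, at ωB97M-V/def2-TZVP//B3LYP-D3(BJ)/def2-SVP in the gas phase; barriers are measured from the minimum at the reactant end of the path. 49.7 kcal/mol is the card's median barrier, and 45.1 kcal/mol to 54.1 kcal/mol holds eight of ten of its barriers. The card's test on itself: each member is left out in turn and given the median of the others; the mean absolute error is 2.6 kcal/mol, and 52% of the estimates lie within two kcal/mol. For this reaction the estimate, the median of the other members, is 49.7 kcal/mol. The barrier that the calculation finds for this reaction is 48.9 kcal/mol. This barrier lies inside the span in which eight of ten of the card's barriers lie. By 0.8 kcal/mol the estimate is too high: a miss smaller than the card's mean error, 2.6 kcal/mol. At the saddle point, the card has C4-C1 between 1.61 Å and 1.77 Å in eight of ten reactions and estimates 1.65 Å; calculated: 1.76 Å; the card has C7-O8 between 2.32 Å and 2.46 Å in eight of ten reactions and estimates 2.42 Å; calculated: 2.31 Å.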